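I start at the reactant end of the path, with two separate partners and every bond as drawn. The reaction is `C[C:9]1=[CH:10]C=[C:3](C(=O)C(F)(F)F)[CH2:11][CH2:8]1.[CH2:4]=[CH2:2]>>C[c:9]1[cH:10]c[c:3](C(=O)C(F)(F)F)[cH:11][cH:8]1.[CH3:4][CH3:2]`. As drawn, from left to right, this step is a transfer of two hydrogens from a dihydroarene to an alkene, drawn as one step.

I read the structures. The ring in `C[C:9]1=[CH:10]C=[C:3](C(=O)C(F)(F)F)[CH2:11][CH2:8]1` has six atoms. C9 carries a methyl group and is double-bonded to C10. C3 carries the trifluoroacetyl group and holds the second ring double bond. C11 and C8 are the two saturated ring carbons. They are neighbours, and each has two hydrogens. H11 is the one that moves from C11, and H8 is the one that moves from C8. The partner `[CH2:4]=[CH2:2]` has just two carbons, C4 and C2, joined by a double bond.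

Now the bonds. Two bonds must break: H11-C11 and C8-H8. Two bonds must form: H11-C4 and H8-C2. C4-C2 drops to a single bond in `CC`. C11-C8 gains double-bond character in the ring of `C[c:9]1[cH:10]c[c:3](C(=O)C(F)(F)F)[cH:11][cH:8]1`, where C11 and C8 each keep one hydrogen.

That settles the bookkeeping. Next I need numbers for the climb. What follows is electronic energy at B3LYP-D3(BJ)/def2-SVP in the gas phase, with each barrier counted from the complex of the two partners, wherever nothing else is named. Bond orders are Wiberg bond orders in the IAO basis.

I look at H11 and H8, and at the two carbons that must take them, C4 and C2. At 6% of the stretch of the path in which the bonds change, the electronic energy at B3LYP-D3(BJ)/def2-SVP in the gas phase is 11.4 kcal/mol above the complex of the two partners, with H11-C4 at 1.95 Å (bond order 0.05), H8-C2 at 1.94 Å (0.05), H11-C11 at 1.10 Å (0.88), C8-H8 at 1.11 Å (0.87).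

Where does the transition state lie for H11 and H8 on their way to C4 and C2? 53% of the stretch of the path in which the bonds change lies before the transition state.

How high is it? The calculation gives a 27.5 kcal/mol barrier above the complex of the two partners, in electronic energy at B3LYP-D3(BJ)/def2-SVP in the gas phase. Right beside it stands a 36.5 kcal/mol barrier above the complex of the two partners, in electronic energy at ωB97M-V/def2-TZVP//B3LYP-D3(BJ)/def2-SVP in the gas phase.

How far have the four bonds moved at that saddle point? At the transition state the four forming and breaking bonds stand, on average, at 41% of their change in bond order; under 40% counts as early and over 60% as late, so it is central; the per cent of the stretch measures something else, the place on the way.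

Do the bonds change together or one after the other? Along the path H8-C2 and H11-C4 change together, and along the path C8-H8 and H11-C11 change together. The path runs in one stage.

I want each hydrogen on its own now. Does the old bond of H11 stand level with its new bond at the transition state? H11-C11 and H11-C4 are about equally far along at the transition state.

And the old bond of H8 against its new one? C8-H8 and H8-C2 are about equally far along at the transition state.

Then I return to all four labels: H11-C4 and H8-C2, H11-C11 and C8-H8. At 74% of the stretch of the path in which the bonds change, the electronic energy at B3LYP-D3(BJ)/def2-SVP in the gas phase is 2.1 kcal/mol above the complex of the two partners, with H11-C4 at 1.13 Å (bond order 0.81), H8-C2 at 1.12 Å (0.83), H11-C11 at 1.63 Å (0.14), C8-H8 at 1.67 Å (0.12).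

At 74% of that stretch the path is not yet at its end: the energy there lies 40.1 kcal/mol above the minimum at the product end of the path. The step carries a reaction energy that comes to -38.0 kcal/mol between the minima at the two ends of the path, in electronic energy at B3LYP-D3(BJ)/def2-SVP in the gas phase.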